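A: Look at what sits on the reacting atoms in `N#Cc1cccc([C:6]2=[CH:3][CH2:2][O:5][S@@:9](=O)[CH2:1]2)c1>>N#Cc1cccc([C:6]([CH:3]=[CH2:2])=[CH2:1])c1.O=[S:9]=[O:5]`. C6 carries an aryl ring with a cyano group in the meta position, and C6 is drawn double to C3.

B: And the neighbours?

A: C1 is a methylene between C6 and S9, and C2 is a methylene between C3 and O5. S9 also carries a second oxygen through a double bond. The drawn ring has six members: C6, C3, C2, O5, S9 and C1.

B: What has to change?

A: C1-S9 and C2-O5 break. C1-C6 and C3-C2 rise to double bonds, O5-S9 rises to a double bond, and C6-C3 drops to a single bond.

A: As drawn, from left to right, this step is a retro-hetero-Diels-Alder loss of sulfur dioxide from a sultine to a diene.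

B: What would a forecast make of those groups?

A: The forecaster reasoned that the meta cyano group should have a small inductive effect on the breaking bonds. It thought the aryl group on C6 should lower the barrier somewhat. The forecaster reasoned that two single bonds would be traded for a strong sulfur-oxygen double bond and extended conjugation. It concluded that the balance should be near neutral and on the downhill side.

B: How high is the barrier, then?

A: The saddle point is endo, with its reacting atoms in a ring of six. Energies are given in electronic energy at ωB97M-V/def2-TZVP//B3LYP-D3(BJ)/def2-SVP in the gas phase, unless something else is named, and a barrier is counted from the reactant at its lowest located minimum. The calculation arrives at a 23.3 kcal/mol barrier in electronic energy above the reactant at its lowest located minimum at ωB97M-V/def2-TZVP//B3LYP-D3(BJ)/def2-SVP in the gas phase. The blind forecast of 30.0 kcal/mol for the barrier in electronic energy above the reactant at its lowest located minimum at ωB97M-V/def2-TZVP//B3LYP-D3(BJ)/def2-SVP in the gas phase lies 6.7 kcal/mol over the calculated value.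

B: And with the nuclear terms?

A: Zero-point energy gives a 21.6 kcal/mol barrier in electronic energy with zero-point energy above the reactant at its lowest located minimum at ωB97M-V/def2-TZVP//B3LYP-D3(BJ)/def2-SVP in the gas phase. Enthalpy gives a 21.7 kcal/mol barrier in enthalpy above the reactant at its lowest located minimum at ωB97M-V/def2-TZVP//B3LYP-D3(BJ)/def2-SVP in the gas phase. The free energy of activation is the free-energy difference between the saddle point and the reactant, the quantity to which a rate constant is tied. Here the harmonic treatment yields a 21.8 kcal/mol barrier in free energy (harmonic, 1 atm) above the reactant at its lowest located minimum at ωB97M-V/def2-TZVP//B3LYP-D3(BJ)/def2-SVP in the gas phase. Changing the standard state yields a 21.8 kcal/mol barrier in free energy (harmonic, 1 M) above the reactant at its lowest located minimum at ωB97M-V/def2-TZVP//B3LYP-D3(BJ)/def2-SVP in the gas phase.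

B: What about the low modes?

A: Grimme's treatment gives a 21.6 kcal/mol barrier in free energy (low modes after Grimme, 1 atm) above the reactant at its lowest located minimum at ωB97M-V/def2-TZVP//B3LYP-D3(BJ)/def2-SVP in the gas phase. In the other standard state, the value is a 21.6 kcal/mol barrier in free energy (low modes after Grimme, 1 M) above the reactant at its lowest located minimum at ωB97M-V/def2-TZVP//B3LYP-D3(BJ)/def2-SVP in the gas phase.

B: Same geometries, other levels?

A: The barrier in electronic energy above the reactant at its lowest located minimum in the gas phase, always with the saddle point and the minima on both sides as optimised at B3LYP-D3(BJ)/def2-SVP, comes to 18.9 kcal/mol at B3LYP-D3(BJ)/def2-SVP, 27.8 kcal/mol at M06-2X/6-31G(d), 24.0 kcal/mol at M06-2X/def2-TZVP, 24.7 kcal/mol at PBE0-D3(BJ)/def2-SVP and 23.3 kcal/mol at ωB97M-V/def2-TZVP. Set beside the geometry's own level, in electronic energy in the gas phase, the change from B3LYP-D3(BJ)/def2-SVP to M06-2X/6-31G(d)//B3LYP-D3(BJ)/def2-SVP raises the barrier, counted from the reactant at its lowest located minimum, by 8.9 kcal/mol. Likewise, in electronic energy in the gas phase, the change from B3LYP-D3(BJ)/def2-SVP to M06-2X/def2-TZVP//B3LYP-D3(BJ)/def2-SVP raises the barrier, counted from the reactant at its lowest located minimum, by 5.1 kcal/mol. Again, in electronic energy in the gas phase, the change from B3LYP-D3(BJ)/def2-SVP to PBE0-D3(BJ)/def2-SVP//B3LYP-D3(BJ)/def2-SVP raises the barrier, counted from the reactant at its lowest located minimum, by 5.8 kcal/mol.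

B: Where does the step lead?

A: The path has an 8.3 kcal/mol reaction energy in electronic energy between the minima at the two ends of the path at ωB97M-V/def2-TZVP//B3LYP-D3(BJ)/def2-SVP in the gas phase. The geometry's own level gives a 9.6 kcal/mol reaction energy in electronic energy between the minima at the two ends of the path at B3LYP-D3(BJ)/def2-SVP in the gas phase. The products show a 9.7 kcal/mol reaction energy in electronic energy between the separate, relaxed molecules of the two sides at ωB97M-V/def2-TZVP//B3LYP-D3(BJ)/def2-SVP in the gas phase. The blind forecast of -3.0 kcal/mol for the reaction energy in electronic energy between the separate, relaxed molecules of the two sides at ωB97M-V/def2-TZVP//B3LYP-D3(BJ)/def2-SVP in the gas phase lies 12.7 kcal/mol under the calculated value.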